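`[RhH2+:5]<-1<-2(<-[P:1](c3ccccc3[P:6]1(C)C)(C)C)(<-[CH:4](CN1CCC[C@@H](C1=O)[C@H](O)c1ccc3c(c1)OCCO3)=[CH2:2]2)<-[OH]C`

You begin with the organic partner, a six-membered lactam whose ring nitrogen carries a methylene link to a terminal alkene, C4-C2, held side-on by Rh5. On the ring carbon beside the carbonyl hangs a hydroxyl-bearing carbon, and that carbon carries a benzene ring fused to a six-membered ring with two oxygens. Here is the step: `[RhH2+:5]<-1<-2(<-[P:1](c3ccccc3[P:6]1(C)C)(C)C)(<-[CH:4](CN1CCC[C@@H](C1=O)[C@H](O)c1ccc3c(c1)OCCO3)=[CH2:2]2)<-[OH]C>>[RhH+:5]<-1(<-[OH]C)([C@@H:4](CN2C(=O)[C@H](CCC2)[C@@H](c2ccc3c(OCCO3)c2)O)[CH3:2])<-[P:6](C)(c2c([P:1]1(C)C)cccc2)C`. The step is an insertion of an alkene into one rhodium-hydrogen bond of a cationic dihydride. What else sits on the metal? In the starting complex Rh5 bears bis(dimethylphosphino)benzene and methanol. H5 and a second hydride complete the set. Behind both geometries and energies stands a neural network potential, OrbMol v2. The complex is a singly charged cation, treated without a counterion. This is one step of the cycle, from a complex treated as formed. One arrangement of the ligands was computed. C2-H5 forms while Rh5-H5 and Rh5-C2 turn into an agostic contact. The alkene starts lined up with the bond from Rh5 to H5, so no turn is in the barrier.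

The forecaster, given the drawing, the type of step and a note on the start and no number, saw an electron-poor cationic metal whose hydrides were activated by the donors around them. The compact chelating diphosphine, it reasoned, would not hinder the motion and would keep electron density on the metal while H5 slid towards C2. H5 was to go to the unsubstituted end, C2, leaving C4 on the metal as a secondary alkyl, and with the alkene already aligned little reorganisation seemed necessary. The weak, labile methanol would only relax slightly, while the lactam side chain sat away from the reacting bond, its carbonyl and hydroxyl groups offering at most mild electrostatic help to the cation. Trading a weak side-on bond for a strong carbon-hydrogen bond looked easy and downhill, and although substitution at C4 would cost a little, the forecaster settled on a small barrier. An easy, downhill step pointed to an early saddle point, where the metal-hydrogen bond had stretched only modestly and H5 was still clearly bound to the metal.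

What did the calculation find? OrbMol v2 approximates ωB97M-V/def2-TZVPD, and a small network taught at this level on like steps corrected its electronic energies. Electronic energies contain no zero-point energy, while a hydrogen moves in this step. Energies are gas-phase electronic energy, counted from the first minimum. From there the path takes a climb of 4.6 kcal/mol to the saddle point. One initial conformer lies behind the barrier. The guess for the barrier, 6.0 kcal/mol, lay 1.4 kcal/mol too high. The end lies at -0.5 kcal/mol against the start, which counts as level.

And the geometry? Rh5-H5 is 1.62 Å at the top of the barrier, against 1.58 Å in the starting form and 1.83 Å in the final form. On Rh5-H5 in the transition state the forecaster offered 1.66 Å, which is 0.04 Å too long. Rh5-C2 is 2.28 Å in the starting form, 2.24 Å at the top of the barrier and 2.31 Å in the final form, and C4-C2 runs from 1.37 Å through 1.42 Å at the top of the barrier to 1.49 Å. At the top of the barrier Rh5-C4 is 2.15 Å, in the final form 2.06 Å. Rh5-P1 is 2.34 Å at the top of the barrier, against 2.39 Å in the starting form and 2.25 Å in the final form, while Rh5-P6 runs from 2.25 Å through 2.29 Å at the top of the barrier to 2.34 Å. C2-H5 is 1.19 Å in the final form, and the saddle-point length of C2-H5 is left out, as the method fixes it less well. At the end H5 and C2 are held by Rh5 in an agostic contact, which the drawing omits.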